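A: The bonds to make and break sit in `n1(Cc2ccccc2)[c:9](c(nn1)C(=O)OCC)[O-:5].[CH3:6][Cl:1]>>CCOC(c1nnn(Cc2ccccc2)[c:9]1[O:5][CH3:6])=O.[Cl-:1]`: O5-C6 forms, C6-Cl1 breaks. What happens here is an SN2 attack on an alkyl halide by an aryloxide.

B: O5 is bonded to ring carbon C9 and bears the negative charge as drawn. C6 is the carbon of the chloromethane, and Cl1 stands alone as an anion in the products. What do we quote as the barrier? Which kind of energy, and counted from where? Does the number move with the kind of energy? Does it move with the zero?

A: Several numbers describe one and the same saddle point, and all of them are correct. For this discussion, the measure is gas-phase electronic energy, from the separate molecules, save where noted. The source of the geometries and energies is a neural network potential, OrbMol v2.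

B: How high is it, then?

A: The step carries a barrier that comes to 10.2 kcal/mol in electronic energy above the separated molecules. One starting conformer lies behind the barrier.

B: That is bare electronic energy. What comes next?

A: Free energy, with its low modes treated after Grimme. In that treatment each vibration's entropy lies between that of a harmonic oscillator and that of a free rotor, the softer the vibration the closer to the rotor, while zero-point energy and enthalpy stay harmonic. On that footing this step carries a barrier that comes to 22.8 kcal/mol in free energy (low modes after Grimme, 298 K, 1 atm) above the separated molecules. The barrier measured from the isolated molecules grows by 12.6 kcal/mol as free energy replaces electronic energy.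

B: The reactants are two partners. Where else can the zero lie?

A: The other zero gives a barrier that comes to 19.8 kcal/mol in electronic energy above the complex of the two partners. The electronic barrier is 9.6 kcal/mol higher from the complex of both partners than from the separated molecules.

B: And in free energy?

A: There the step carries a barrier that comes to 22.3 kcal/mol in free energy above the complex of the two partners. The potential aims to copy ωB97M-V with def2-TZVPD.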